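Start with what the drawing of `c1coc([C@@H:5]([CH:2]=[CH2:8])[O:9][C:3]#[N:1])c1` shows. C5 carries a furan ring, a vinyl group built from C2 and C8, and the oxygen O9. O9 in turn holds the cyano group, with C3 triple-bonded to N1. So C8 and N1 are the two ends of a chain of six atoms: C8, C2, C5, O9, C3, N1.

What has to change to bring the nitrogen over to the far end of the vinyl group? N1-C8 forms and O9-C5 breaks. C5-C2 rises to a double bond and C2-C8 drops to a single bond. C3-O9 rises to a double bond and N1-C3 drops to a double bond. The reacting atoms form a ring of six atoms at the transition state.

Is there a fork at all, if both paths change the same bonds? There is, at C5-C2, which rises to a double bond. Across that double bond the furan ring and C8 can stand on opposite sides or on one side. Opposite sides give the E-alkene `O=C=NC/C=C/c1ccco1`, and one side gives the Z-alkene `O=C=NC/C=C\c1ccco1`.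

What should separate two paths that make and break the same bonds? The forecaster pictured the furan ring on C5 in a pseudo-equatorial place on the way to the E-alkene. The forecaster pictured it in a pseudo-axial place on the way to the Z-alkene. The forecaster reasoned that the axial placement would bring the ring into contact with C8. The forecaster thought that this contact would twist the ring and would weaken its conjugation with the forming double bond. The forecaster expected that the path to the E-alkene would have the lower barrier. The forecaster judged that the gap would be the cost of an aryl group going axial in such a ring.

Barriers are counted from the reactant at its lowest located minimum; unless something else is named they are given in electronic energy, in the gas phase, at ωB97M-V/def2-TZVP//B3LYP-D3(BJ)/def2-SVP. On the direction, the blind forecast that the E-alkene path would have the lower barrier holds: the barrier in electronic energy above the reactant at its lowest located minimum at ωB97M-V/def2-TZVP//B3LYP-D3(BJ)/def2-SVP in the gas phase on the E-alkene path, 12.3 kcal/mol, is lower than that on the Z-alkene path, 14.8 kcal/mol. The blind forecast of 2.5 kcal/mol for the gap by which the E-alkene path would lie below the other, both barriers taken in electronic energy above the reactant at its lowest located minimum at ωB97M-V/def2-TZVP//B3LYP-D3(BJ)/def2-SVP in the gas phase, came out exactly right, which counts as a hit.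

With both barriers on the table, the E-alkene path is favoured over the Z-alkene path, of the paths computed. In numbers, the barrier in electronic energy above the reactant at its lowest located minimum at ωB97M-V/def2-TZVP//B3LYP-D3(BJ)/def2-SVP in the gas phase of the Z-alkene path lies 2.5 kcal/mol above that of the E-alkene path.

Two barriers leave open what the transition states look like, and how far each bond has come. For that question, by bond order is meant the Wiberg bond order in the IAO basis, at B3LYP-D3(BJ)/def2-SVP. The optimised structure on one side has 2.80 Å for N1-C8 and 1.97 Å for O9-C5 at the E-alkene transition state. Which of the two bonds has moved on? At the E-alkene transition state, O9-C5 is further along than N1-C8. Turning to the other saddle point, the optimised structure has 2.77 Å for N1-C8 and 2.01 Å for O9-C5 at the Z-alkene transition state. The same question applies there. At the Z-alkene transition state, O9-C5 is further along than N1-C8. And where on the way from reactant to product do these saddle points stand? The transition state is early in both paths.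

Does the overall progress of the bonds tell the two paths apart? The two paths are about the same in the mean share of their change in bond order that the two forming and breaking bonds have made and the synchronicity, all at the transition state. What differs, then, in the geometry? O9-C5 at the Z-alkene transition state, 2.01 Å, is longer than that bond at the E-alkene transition state, 1.97 Å.

Do the two products differ as well, once the molecules have relaxed? The reaction energy in electronic energy between the separate, relaxed molecules of the two sides at ωB97M-V/def2-TZVP//B3LYP-D3(BJ)/def2-SVP in the gas phase on the Z-alkene path, -30.4 kcal/mol, is higher than that on the E-alkene path, -31.8 kcal/mol.

Last, how far does the gap hang on the method behind the energies? The barrier in electronic energy above the reactant at its lowest located minimum at B3LYP-D3(BJ)/def2-SVP in the gas phase on the E-alkene path, 6.6 kcal/mol, is lower than that on the Z-alkene path, 7.9 kcal/mol.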